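What would somebody think who sees only `CC(C)(C)[C:5]1(N)[O:9][C:8](C)=[CH:3]1` and, beside it, `CC(C)(C)/[C:5](N)=[CH:3]\[C:8](C)=[O:9]`? The forecaster thought of a ring that opens at a saturated carbon bearing an amino group and a tert-butyl group. The forecaster reasoned that the nitrogen lone pair would push toward that carbon as the oxygen leaves. It reasoned that the departing oxygen would take on negative character while the carbon would take on positive character. Such support should, in the forecaster's view, make the climb cheaper than that of an ether ring without the amino group. The forecaster argued that cleaving a sigma bond and giving up the conjugation of the enol ether would still cost energy, so it expected a climb that this cost would keep up. The forecaster assumed that the help from nitrogen could arrive only once the carbon-oxygen bond is stretched a good way. From this it guessed a stretched but still unopened distance at the saddle point. The forecaster judged that the transition state would be central, with the release of energy expected to pull one way and the needed stretch expected to pull the other.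

What do the drawn structures fix, apart from any opinion? C5-O9 breaks. C5-C3 rises to a double bond, C8-C3 drops to a single bond, and C8-O9 rises to a double bond. The product is an open chain in which the amino group and the tert-butyl group still stand on C5 and the methyl group still stands on C8.

The first thing that has to be known is the distance between carbon and oxygen. The optimised path starts with C5-O9 at 1.55 Å at the reactant end of the path. At the saddle point, where the reacting atoms form a ring of four atoms and the vibrational analysis has a single imaginary frequency of 203i cm-1, the calculation finds C5-O9 at 2.06 Å at the transition state. On that distance, the forecast of 2.05 Å for C5-O9 came out 0.01 Å too short, which counts as a hit.

How high does the molecule have to climb to get there? A convention is needed to say it: the level is B3LYP-D3(BJ)/def2-SVP in the gas phase and the energies are given in electronic energy, unless something else is named; a barrier is counted from the minimum at the reactant end of the path. The climb comes out as a barrier of 5.2 kcal/mol in electronic energy above the minimum at the reactant end of the path at B3LYP-D3(BJ)/def2-SVP in the gas phase. The blind forecast of 24.0 kcal/mol for the barrier in electronic energy above the minimum at the reactant end of the path at B3LYP-D3(BJ)/def2-SVP in the gas phase came out 18.8 kcal/mol too high. Beyond the saddle point lies a -26.5 kcal/mol reaction energy in electronic energy between the minima at the two ends of the path at B3LYP-D3(BJ)/def2-SVP in the gas phase.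

How does the charge sit on the two atoms that part? One definition beforehand: by bond order is meant the Wiberg bond order in the IAO basis, by charge the IAO charge. The carbon carries 0.32 e on C5 at the reactant end of the path and 0.31 e on C5 at the transition state. The oxygen carries -0.44 e on O9 at the reactant end of the path and -0.56 e on O9 at the transition state.

What remains to be asked is where on the way from ring to chain the saddle point stands. The breaking bond keeps a C5-O9 bond order of 0.34, and C5-O9 has covered 60% of the way to its product bond order. Around the ring the computed structure has a C5-C3 bond order of 1.03, a C8-C3 bond order of 1.56 and a C8-O9 bond order of 1.30. As for the course of these changes, along the path the bonds change in one stage. Concerning the position of the saddle point, the blind forecast that the transition state would be central does not hold: this is a late transition state.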